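What can be said before any number is known? Only what the drawing shows. In `CN[C:9]1([OH:7])C[CH2:1]1` the carbon C9 belongs to a three-membered ring and bears two groups from outside it: a methylamino group and the hydroxyl group made of O7 and H7. C1 is a ring methylene joined directly to C9. The partner, `[NH:2]=[CH2:4]`, is an imine, with an unsubstituted methylene C4 doubly bonded to N2, which carries one hydrogen. The product is the open chain `CN[C:9](C[CH2:1][CH2:4][NH2:2])=[O:7]`. To get there, C4-C1 forms and N2-H7 forms, while C1-C9 breaks and O7-H7 breaks. In the drawn structures C9-O7 rises to a double bond and C4-N2 drops to a single bond. The atoms H7, O7, C9, C1, C4 and N2 close a ring of six at the transition state.

What would one say from the structures alone? The forecaster reasoned that an unprotonated imine is a weak electrophile and that cleaving a carbon-carbon bond costs energy. It reasoned that the opening of the small ring and the two heteroatom groups on C9 should temper that cost. The forecaster expected the heavy atoms to move first, with the ring bond lengthening while negative charge gathers on N2. It thought that N2 would take H7 only once it had become basic enough, so that the proton transfer would be a second phase beyond the one saddle. The forecaster judged that the energy released would be balanced against the cost of the cleavage, so the saddle should sit in the middle of the path.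

Each of these claims needs a number, and each number needs its convention. On energies: what follows is electronic energy at B3LYP-D3(BJ)/def2-SVP in the gas phase wherever nothing else is named, with each barrier counted from the complex of the two partners. On bonds: by bond order is meant the Wiberg bond order in the IAO basis, by charge the IAO charge.

How high is the climb? The calculation gives a 19.3 kcal/mol barrier in electronic energy above the complex of the two partners at B3LYP-D3(BJ)/def2-SVP in the gas phase. Beside it stands a 26.1 kcal/mol barrier in electronic energy above the complex of the two partners at ωB97M-V/def2-TZVP//B3LYP-D3(BJ)/def2-SVP in the gas phase. On the height: the blind forecast of 28.0 kcal/mol for the barrier in electronic energy above the complex of the two partners at B3LYP-D3(BJ)/def2-SVP in the gas phase came out 8.7 kcal/mol too high.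

Where do the four bonds stand at the top? The things to look at are the ring bond from C9, the gap between the two methylene carbons, and the place of H7 between its two neighbours. The calculation shows that 34% into the stretch of the path in which the bonds change, the electronic energy at B3LYP-D3(BJ)/def2-SVP in the gas phase stands at 19.3 kcal/mol above the complex of the two partners; C4-C1 is 2.44 Å long (bond order 0.28), N2-H7 is 1.44 Å long (0.32), C1-C9 is 1.97 Å long (0.45), O7-H7 is 1.09 Å long (0.56). On the position of the saddle: the blind forecast that the transition state would be central does not hold: judged by how far the bond changes have come, the transition state is early.

Does the proton wait for the carbon skeleton? What has to be known is how the two bonds to H7 relate to each other, and the calculation finds that along the path O7-H7 and N2-H7 change together. On the shape of the path: the blind forecast that the path would run in two stages does not hold: the path has a single stage. On the sequence of ring opening and proton arrival: the forecast that C1-C9 would change before N2-H7 along the path has the numbers leaning for it: the bond orders at the saddle put C1-C9 ahead, though it does not lead by enough on every measure for a firm call.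

What remains to be checked is the product end, where the question is what is left of the old bonds, how close the new carbon-carbon contact has come, and where the energy stands. There, 98% into the stretch of the path in which the bonds change, the electronic energy at B3LYP-D3(BJ)/def2-SVP in the gas phase stands at -31.6 kcal/mol above the complex of the two partners; C4-C1 is 1.80 Å long (bond order 0.90), N2-H7 is 1.02 Å long (0.87), C1-C9 is 2.30 Å long (0.04), O7-H7 is 1.84 Å long (0.06).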